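Question: how far along its path does the saddle point of this step lie, and where does that place the step among the others of its class?

The azide `FC(F)(F)c1ccc([N:7]=[N+:2]=[N-:9])cc1` is a chain of three nitrogens, N7, N2 and N9, on a benzene ring. N7 is the nitrogen bonded to that ring, and the trifluoromethyl group stands para to it on the ring. As drawn, N2 carries a formal positive charge and N9, the terminal nitrogen, carries a formal negative charge and has no substituent. The alkene `COC(=O)[CH:8]=[CH2:1]` has two carbons joined by a double bond. C8 bears one hydrogen and the methyl ester group, attached through its carbonyl carbon, and C1 is a methylene end with two hydrogens and no other group. The reaction as drawn is `FC(F)(F)c1ccc([N:7]=[N+:2]=[N-:9])cc1.COC(=O)[CH:8]=[CH2:1]>>COC(=O)[C@@H:8]1[N:7](c2ccc(C(F)(F)F)cc2)[N:2]=[N:9][CH2:1]1`. The step drawn here, read from left to right, is a 1,3-dipolar cycloaddition of an azide to an alkene.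

Two bonds form in this step. N7-C8 is a new bond between the aryl-bearing nitrogen and the ester-bearing carbon, and N9-C1 is a new bond between the terminal nitrogen and the methylene end. C8-C1 drops to a single bond, and N7-N2 drops to a single bond. N9-N2 is drawn as a double bond on both sides of the arrow. The formal charges on N2 and N9 are gone in the product as drawn.

The drawn product has a five-membered ring of three nitrogens and two carbons, in the sequence N7, N2, N9, C1, C8, closed by the bond from C8 back to N7. In that ring N7 still carries the benzene ring with its trifluoromethyl group, C8 carries the ester group and one hydrogen, and C1 is a ring methylene between N9 and C8. C8 has four different groups on it in the product, and the drawing gives it one configuration. At the saddle point the reacting atoms N7, N2, N9, C1 and C8 make up a ring of five atoms, and the calculation has the ester carbonyl group s-cis to the reacting C8-C1 double bond.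

How far a bond has come means the share that it has made of its change in Wiberg bond order between the path's two ends; energies are electronic, at B3LYP-D3(BJ)/def2-SVP, in the gas phase, counted from the complex of the two partners. 18.4 kcal/mol up to the saddle point, -17.3 kcal/mol from end to end of the path. At the saddle point N7-C8 measures 2.20 Å (bond order 0.30) and N9-C1 measures 1.98 Å (bond order 0.46). At the saddle point the two forming bonds have come 38% of their way on the mean; its class, 434 steps computed alike, has a median of 35%, with eight of ten from 26% to 39%: this step lies at the upper edge of that span, within a point of its end. Halved at the median of their reaction energies, -21.0 kcal/mol, these steps show a median of 34% at the saddle points of the more downhill half and of 37% in the other half: in this class the bonds have come less far at the saddle points of the more downhill steps; this step is of the less downhill half. Its class beside two others computed alike, in the order of their median reaction energies; each gives that median and the median of how far the bonds have come at the saddle points: a loss of carbon dioxide from a dioxazolone to an isocyanate (the Lossen type), 65 steps: -46.0 kcal/mol, 45%; this step's class, 434 steps: -21.0 kcal/mol, 35%; an ester pyrolysis (syn elimination of an acid from a carboxylic or carbonic ester), 54 steps: +9.6 kcal/mol, 53%. In this step's class the bonds have come within 9 points of the class's median in eight of ten or more of the steps: so much to allow for on a next step of the class; less far the more downhill that next step is.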